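Student: How do I estimate the barrier of a ring contraction like this one from related reactions, and how good is the result?

Tutor: Begin with the molecule itself. The reactant `C[N:9]1C[C:3](N)=[CH:7]C[C:2]1=O` is a six-membered ring. In it N9 carries a methyl group and is bonded to C2, the carbon that bears the doubly bonded oxygen. Going round the ring the other way from N9, a methylene group leads to C3, which carries an amino group and is drawn with a double bond to C7. A further methylene group joins C7 back to C2. The product `C[N:9]1C[C@@:3]1(N)[C@H:7]1C[C:2]1=O` holds two three-membered rings joined through C3-C7. Set the two drawings side by side and read off the changes. C2-C7 forms. N9-C3 forms. N9-C2 breaks. C3-C7 drops to a single bond. The reacting atoms N9, C2, C7 and C3 make a ring of four atoms at the transition state.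

Now a number is wanted, and for that we turn to relatives of this reaction. What makes them relatives, and how many are counted?

What makes these reactions one class: C2-C7 and N9-C3 form, N9-C2 breaks, and C3-C7 changes its bond order; one reactant molecule; the RGD1 data set, computed anew at B3LYP-D3(BJ)/def2-SVP. Nothing else is shared by rule. The numbers of the class are counted over the 32 reactions of this class from the RGD1 data set that we have computed anew, each with a path of our own that joins its two ends.

Take the geometry of the saddle point before the energies. For the new bond to nitrogen, the collection spans a 10th-percentile N9-C3 length of 1.66 Å at the transition states of the class to a 90th-percentile N9-C3 length of 2.05 Å. For the bond that opens, it has a median N9-C2 length of 1.64 Å. What do such numbers say for our own case when it is left out of the count? For the carbon-carbon bond, the class card's estimate of 1.62 Å for C2-C7 at the transition state, made without this reaction, came out 0.07 Å too long. For the bond that closes the nitrogen ring, the class card's estimate of 1.89 Å for N9-C3 at the transition state, made without this reaction, came out 0.14 Å too short. For the bond that opens, the class card's estimate of 1.61 Å for N9-C2 at the transition state, made without this reaction, came out 0.58 Å too short. The optimised saddle point itself has C2-C7 at 1.55 Å and N9-C3 at 2.03 Å and N9-C2 at 2.19 Å at the transition state. How do the two bonds at nitrogen compare there? N9-C2 at the transition state, 2.19 Å, is longer than N9-C3, 2.03 Å. Lengths are one way of looking; a word on progress needs a convention: bond orders are Wiberg bond orders in the IAO basis, at B3LYP-D3(BJ)/def2-SVP. By that yardstick, at the transition state, N9-C3 is less advanced than C2-C7, and at the transition state, N9-C3 is less advanced than N9-C2. As for the place of the saddle point on the path, the transition state is late.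

Now the energies, and the convention comes with them: what follows is electronic energy at ωB97M-V/def2-TZVP on geometries from B3LYP-D3(BJ)/def2-SVP in the gas phase wherever nothing else is named, with each barrier counted from the minimum at the reactant end of the path. The anchor is a median barrier of the class of 79.4 kcal/mol in electronic energy above the minimum at the reactant end of the path. Remember that this is a median; it is a starting point for thought, and the barrier of the ring contraction itself is a separate number. Around it the spread runs from a 10th-percentile barrier of the class of 65.1 kcal/mol to a 90th-percentile barrier of the class of 103.4 kcal/mol. How does the card do for our reaction? Here the class card's estimate of 79.3 kcal/mol for the barrier in electronic energy above the minimum at the reactant end of the path at ωB97M-V/def2-TZVP//B3LYP-D3(BJ)/def2-SVP in the gas phase, made without this reaction, came out 16.0 kcal/mol too low. How does the card do over its own collection? The test yields a mean absolute error of 11.9 kcal/mol for the card's own estimate of the barrier in electronic energy (the median of the other members), each member left out in turn. For the ring contraction itself the calculation finds a barrier of 95.3 kcal/mol in electronic energy above the minimum at the reactant end of the path at ωB97M-V/def2-TZVP//B3LYP-D3(BJ)/def2-SVP in the gas phase. And where does the product with its two small rings end up? The path closes with a reaction energy of 67.9 kcal/mol in electronic energy between the minima at the two ends of the path at ωB97M-V/def2-TZVP//B3LYP-D3(BJ)/def2-SVP in the gas phase.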